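In `C#C[C:4]1=[CH:6][CH:9]=[CH:3]C[CH2:5]1>>C#C[C:4]1=[CH:5]C[CH2:3][CH:9]=[CH:6]1`, the bond to be made is H5-C3 and the bond to be broken is H5-C5. The step drawn here, read from left to right, is a [1,5]-sigmatropic hydrogen shift. The reactant `C#C[C:4]1=[CH:6][CH:9]=[CH:3]C[CH2:5]1` is a six-membered carbocycle that holds a conjugated diene and an ethynyl substituent. Going round the ring from the substituted carbon, the atoms are C4, C6, C9, C3, an unlabelled methylene carbon, and C5, which is bonded back to C4. C4-C6 and C9-C3 are the two double bonds of the diene, joined by the single bond C6-C9. C4 carries the ethynyl group and no hydrogen, while C6, C9 and C3 carry one hydrogen each. C5 is a second methylene carbon, with H5 and one further hydrogen, and it is bonded to C4, the diene end that bears the ethynyl group. C3 is the other diene end. Two paths of ring atoms link C5 and C3: one runs through the unlabelled methylene carbon, the other through C4, C6 and C9. H5 passes from C5 to C3 across the ring. Four ring bonds change in the same step: C5-C4 rises to a double bond, C6-C9 rises to a double bond, C4-C6 drops to a single bond, and C9-C3 drops to a single bond. The product `C#C[C:4]1=[CH:5]C[CH2:3][CH:9]=[CH:6]1`, an isomer of the reactant, has a new conjugated diene made up of the double bonds C5-C4 and C6-C9, with the ethynyl group on C4 at an inner diene position; C3 is now a methylene carbon bearing the former H5, and C5 bears one hydrogen. The geometries come from B3LYP-D3(BJ)/def2-SVP; the barriers, electronic energies in the gas phase, count from the reactant at its lowest located minimum. Between B3LYP-D3(BJ)/def2-SVP and B3LYP-D3(BJ)/def2-TZVP this step's barrier moves by +0.7 kcal/mol: from 44.7 kcal/mol to 45.4 kcal/mol. The 502 steps of its class computed alike show +1.4 kcal/mol in the median for that change, eight of ten between +0.7 kcal/mol and +1.9 kcal/mol: this step lies at the lower edge of that span. The barrier at B3LYP-D3(BJ)/def2-SVP with the class's median added came within 0.7 kcal/mol of the barrier at B3LYP-D3(BJ)/def2-TZVP in eight of ten or more of these steps: allow for as much on a next step of the class. Tried on this step: 46.1 kcal/mol expected, 45.4 kcal/mol found at B3LYP-D3(BJ)/def2-TZVP: off by 0.7 kcal/mol, inside the allowance.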